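Start with the groups that sit on the reacting atoms in this reaction: `C[N+:9](C)([C@@H:8](c1ccccc1)[CH:5]=[CH2:1])[O-:6]>>C[N:9](C)[O:6][CH2:1]/[CH:5]=[CH:8]\c1ccccc1`. As drawn, from left to right, this step is a [2,3]-Meisenheimer rearrangement of an allylic amine oxide. What do you find on the nitrogen? N9 carries two methyl groups, the oxygen O6 and the carbon C8, and it has a formal positive charge; O6, bonded to N9 alone, has a formal negative charge. And on C8? You see a phenyl ring, one hydrogen and a vinyl group, whose inner carbon C5 is double-bonded to the terminal methylene carbon C1. C8 is a stereocentre. Now trace the chain O6, N9, C8, C5, C1: five atoms, with oxygen at one end and the methylene carbon at the other. Which bonds change? The new bond C1-O6 forms and C8-N9 breaks, while C5-C8 rises to a double bond and C1-C5 drops to a single bond. What is new in the product? O6 now bears C1, both formal charges are gone, and C8 is an alkene carbon, its phenyl ring drawn cis to C1 across the double bond. On geometries from B3LYP-D3(BJ)/def2-SVP throughout: electronic energies in the gas phase, with barriers from the reactant at its lowest located minimum. 23.1 kcal/mol at M06-2X/def2-TZVP, 22.9 kcal/mol at ωB97M-V/def2-TZVP: this step's barrier moves by -0.2 kcal/mol between the two. Of its class 91 steps are computed alike: for them that move has a median of -1.5 kcal/mol, and eight of ten lie between -1.9 kcal/mol and +0.1 kcal/mol: this step lies inside that span. A median move of -1.5 kcal/mol is less than the scatter around it: the allowance counts for more than the median; take the barrier at M06-2X/def2-TZVP of a next step computed alike and add the median of its class; the barrier at ωB97M-V/def2-TZVP should lie within 1.6 kcal/mol of that: in eight of ten cases or more a counted step stayed within the allowance. With nothing added this step's barriers at M06-2X/def2-TZVP and at ωB97M-V/def2-TZVP lie 0.2 kcal/mol apart; the class's median added gives a sum of 21.6 kcal/mol, 1.3 kcal/mol away: within the allowance; for this one step adding the median widens the miss. This step is itself among the 91 steps counted.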